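The forecaster's first thought was that the four reacting atoms would have to close a tight ring. The structures are `C=[CH2:6]` and `[H]/N=C\[N:9]=[C:8]=O`, and the product is `[H]/N=C\[NH:9][C:8](=O)[CH:6]=C`. Read off the drawings, C8-C6 forms, N9-H6 forms, and C6-H6 breaks.

What did the forecaster make of the barrier? It reasoned that a vinylic bond from carbon to hydrogen should be costly to break. It expected that cost to be poorly repaid until the new bonds had developed. The forecaster argued that the isocyanate would also have to bend at its central carbon, which should add to the cost. The forecaster thought the imine group next to the nitrogen might take a little off the barrier. The forecaster concluded that four-centre hydrogen shifts of this kind should keep a high barrier even where the product is the more stable side.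

What did it picture for the geometry? The forecaster expected the hydrogen to sit roughly between its two partners, so the breaking bond should be clearly stretched. The forecaster reasoned that the ring would force the heavy atoms close, so the new carbon-carbon bond should be developed but longer than a normal single bond.

And the look of the transition state? The forecaster judged that it would be central rather than early or late.

The saddle point and the energies are the RGD1 data set's: electronic energies at B3LYP-D3/TZVP in the gas phase, each side as the set optimised it, each molecule on its own. The set assigned the saddle point to this reaction with a trained classifier and reports no path followed from it at a DFT level. Bond orders (Wiberg, IAO basis) and IAO charges are ours, at B3LYP-D3(BJ)/def2-SVP on the set's geometries.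

How close are the two carbons at the saddle point? In the optimised structure the reacting atoms form a ring of four atoms, with C8-C6 measuring 1.69 Å at the transition state. On this distance, the forecast of 1.72 Å for C8-C6 is 0.03 Å longer than the calculated value and counts as a hit.

How stretched is the bond to hydrogen? The same structure has C6-H6 measuring 1.24 Å. The forecast of 1.40 Å for C6-H6 is 0.16 Å longer than the calculated value. The other contact of the hydrogen appears as N9-H6 measuring 1.55 Å.

How far has each bond changed? In bond-order terms, C8-C6 has made 67% of its change in bond order, and C6-H6 has made 46% of its change in bond order. For the third bond, N9-H6 has made 29% of its change in bond order. Between the two forming bonds, C8-C6 is further along than N9-H6 at the transition state. The bond within the isocyanate unit shows an N9-C8 bond order of 1.38 at the transition state. Over the whole ring, on average the three forming and breaking bonds stand at 48% of their change in bond order. As to the character of the saddle point, the blind forecast that the transition state would be central holds: this is a central transition state.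

What separates the two sides in energy? The calculation gives a reaction energy that comes to -18.6 kcal/mol. For the way back there is a reverse barrier above the product that comes to 76.8 kcal/mol.

How high is the climb in the forward direction? The computed answer is a 58.2 kcal/mol barrier above the separate reactants. Against that figure, the blind forecast of 54.0 kcal/mol for the barrier lies 4.2 kcal/mol under the calculated value.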